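`C#[C:9][CH2:3][OH:8].C=[C:6]=[O:2]`

Six atoms make up the ring in which everything happens: C9, C3, O8 and H8 of the alcohol `C#[C:9][CH2:3][OH:8]`, and C6 and O2 of the ketene `C=[C:6]=[O:2]`. Going round the ring, C9 is bonded to C3, C3 to O8, O8 to H8; then comes the gap to O2, the double bond between O2 and C6, and the gap from C6 back to C9.

The products are `[O:8]=[CH2:3]` and `C#[C:9][C:6](=C)[OH:2]`. Reading them against the starting structures gives the list of changes. C9-C6 forms and H8-O2 forms. C3-C9 breaks and O8-H8 breaks. C3-O8 rises to a double bond, and C6-O2 drops to a single bond. The alkynyl carbon and the hydroxyl hydrogen both pass from one molecule to the other, and the methylene group leaves with its oxygen.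

Three questions are open. Do the four bonds that form or break change together or one after the other? Where on the path does the transition state lie? How high is the barrier?

Two conventions are needed for the walk along the path. For the energies, the level is B3LYP-D3(BJ)/def2-SVP in the gas phase and the energies are given in electronic energy, unless something else is named; a barrier is counted from the complex of the two partners. For the bonds, by bond order is meant the Wiberg bond order in the IAO basis.

The place to look on the reactant side is the carbon-carbon contact across the ring, set against the hydrogen that still sits on its oxygen. The calculation finds that 24% into the stretch of the path in which the bonds change, the electronic energy at B3LYP-D3(BJ)/def2-SVP in the gas phase stands at 27.8 kcal/mol above the complex of the two partners; C9-C6 is 1.84 Å long (bond order 0.46), H8-O2 is 1.71 Å long (0.10), C3-C9 is 1.53 Å long (0.94), O8-H8 is 0.97 Å long (0.77).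

What is the sequence of these changes over the whole path? The calculation gives a clear statement for the new carbon-carbon bond and the hydrogen's new bond: along the path C9-C6 changes before H8-O2. For the old carbon-carbon bond, along the path C9-C6 changes before C3-C9. The two bonds to the hydrogen are the remaining pair to ask about, and here along the path H8-O2 and O8-H8 change together.

Where is the top of the path? According to the calculation, the transition state lies at 58% of the stretch of the path in which the bonds change.

How high is that top? The calculation gives a barrier of 37.2 kcal/mol in electronic energy above the complex of the two partners at B3LYP-D3(BJ)/def2-SVP in the gas phase. With the energy taken anew on the same geometries, it gives a barrier of 47.4 kcal/mol in electronic energy above the complex of the two partners at ωB97M-V/def2-TZVP//B3LYP-D3(BJ)/def2-SVP in the gas phase.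

What remains is the product end of the path. There the thing to look at is the distance between C3 and C9, where the two products part, and the place of the hydrogen between its two oxygens. The calculation finds that 98% into the stretch of the path in which the bonds change, the electronic energy at B3LYP-D3(BJ)/def2-SVP in the gas phase stands at 8.3 kcal/mol above the complex of the two partners; C9-C6 is 1.45 Å long (bond order 1.06), H8-O2 is 0.99 Å long (0.73), C3-C9 is 2.38 Å long (0.09), O8-H8 is 1.62 Å long (0.13).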